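Question: how does the step `[OH-:7].C[CH2:2][N+:1](C)(C)C>>C[CH2:2][OH:7].C[N:1](C)C` proceed, where does its transition state lie, and what does it cost?

The answer starts from the drawn structures. To name the two reactants, partner A is `[OH-:7]`, which bears O7, and partner B is `C[CH2:2][N+:1](C)(C)C`, which bears N1 and C2. C2 is a methylene carbon that carries one methyl group and is bonded to N1. N1 holds the formal positive charge and carries three methyl groups besides C2. O7 holds the formal negative charge and carries one hydrogen. On the product side stand an alcohol, `C[CH2:2][OH:7]`, and a neutral amine, `C[N:1](C)C`. Two bonds change: O7-C2 forms, and C2-N1 breaks. Nothing else in the drawing is altered, so the whole event is centred on C2.

Does the exchange at C2 pass through an intermediate? According to the computed path, the path has a single stage.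

How long are the two bonds at the saddle point? The optimised structure has O7-C2 at 2.13 Å and C2-N1 at 2.02 Å at the transition state. For reference, the calculation finds C2-N1 measuring 1.53 Å at the reactant end of the path and O7-C2 measuring 1.43 Å at the product end of the path.

How much bonding is left in the one bond and present in the other? As a convention for what comes next, the charges are IAO charges and the bond orders are of Wiberg's kind, in the IAO basis. The saddle point shows a bond order of 0.35 for O7-C2 at the transition state and a bond order of 0.45 for C2-N1. Averaged over both, the two forming and breaking bonds have made 44% of their change in bond order on average. Regarding its place between the two ends, this is a central transition state.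

Which partner gives electrons? In the computed structure partner A has given up 0.28 e of charge at the transition state. The oxygen atom goes from O7 with a charge of -1.27 e at the reactant end of the path to O7 with a charge of -1.03 e at the transition state.

What does it cost to bring each partner into shape? For every energy below, energies are given in enthalpy at B3LYP-D3(BJ)/ma-def2-SVP (with p functions on hydrogen) in a conductor-like polarizable continuum model of acetonitrile, unless something else is named, and a barrier is counted from the complex of the two partners; the geometries were optimised in that medium too. Reshaping the ammonium ion takes 29.7 kcal/mol of electronic energy to distort partner B into its transition-state shape at B3LYP-D3(BJ)/ma-def2-SVP (with p functions on hydrogen) in a conductor-like polarizable continuum model of acetonitrile. For the hydroxide ion the computed figure is 0.0 kcal/mol of electronic energy to distort partner A into its transition-state shape at B3LYP-D3(BJ)/ma-def2-SVP (with p functions on hydrogen) in a conductor-like polarizable continuum model of acetonitrile.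

How high is the climb, and where does the step end? The step has a 20.8 kcal/mol barrier in enthalpy above the complex of the two partners at B3LYP-D3(BJ)/ma-def2-SVP (with p functions on hydrogen) in a conductor-like polarizable continuum model of acetonitrile. The calculation ends the step with a reaction energy in enthalpy between the minima at the two ends of the path at B3LYP-D3(BJ)/ma-def2-SVP (with p functions on hydrogen) in a conductor-like polarizable continuum model of acetonitrile that comes to -18.6 kcal/mol.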